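Let us begin at the reactant end of the path, where every bond still stands as drawn on the left. Here is the reaction, with labels on the reacting atoms: `C/C(F)=[C:5](/[NH+:8](C)C)[O-:4].[OH2:7]>>C/C(F)=[C:5](/[N:8](C)C)[OH:4].[OH2:7]`. You have two partners in front of you. Take the larger one first, `C/C(F)=[C:5](/[NH+:8](C)C)[O-:4]`. N8 carries two methyl groups and the hydrogen H8, and it bears a formal positive charge. O4 is bonded to C5 and bears a formal negative charge. C5 joins these two atoms, and it is double-bonded to the carbon that holds the fluorine and a methyl group. The other partner is one water molecule, `[OH2:7]`, with its oxygen O7 and its hydrogen H7.

As drawn, from left to right, this step is a proton transfer step of an addition of a nitrogen nucleophile to a heterocumulene (the proton moves in the zwitterion over one relay molecule).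

Now compare the two sides of the reaction. On the right, N8 has lost H8 and O4 has gained H7, and both formal charges are gone. O7 has given up H7 and taken H8. So you have two bonds that form, H8-O7 and O4-H7, and two that break, H8-N8 and O7-H7.

Now you need some ground rules for the numbers. What follows is electronic energy at B3LYP-D3(BJ)/ma-def2-SVP (with p functions on hydrogen) in a conductor-like polarizable continuum model of water, with each barrier counted from the complex of the two partners, wherever nothing else is named; the geometries were optimised in that medium too. Also, bond orders are Wiberg bond orders in the IAO basis.

Keep your eye on H8 and H7, the two hydrogens on the move. In the calculation, the point at 7% of the stretch of the path in which the bonds change has an electronic energy at B3LYP-D3(BJ)/ma-def2-SVP (with p functions on hydrogen) in a conductor-like polarizable continuum model of water of 1.1 kcal/mol above the complex of the two partners, with 1.66 Å for H8-O7 (bond order 0.14), 1.56 Å for O4-H7 (0.18), 1.05 Å for H8-N8 (0.74), 1.01 Å for O7-H7 (0.69).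

Where does the transition state lie? The transition state comes at 44% of the stretch of the path in which the bonds change.

How high does it stand? The calculation gives a 7.8 kcal/mol barrier above the complex of the two partners, in electronic energy at B3LYP-D3(BJ)/ma-def2-SVP (with p functions on hydrogen) in a conductor-like polarizable continuum model of water. Right beside it stands an 8.5 kcal/mol barrier above the complex of the two partners, in electronic energy at ωB97M-V/def2-TZVP//B3LYP-D3(BJ)/ma-def2-SVP (with p functions on hydrogen) in a conductor-like polarizable continuum model of water.

How far have the four bonds come at the transition state? Early or late is judged here by the bond orders: on average the four forming and breaking bonds have come 47% of their way at the transition state (early under 40%, late over 60%), which makes it central; the place on the way, in per cent of the stretch, is a second measure.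

The path runs in one stage.

Do H8-O7 and H8-N8, the two bonds at H8, change together or one after the other? Along the path H8-O7 and H8-N8 change together.

And what about the two bonds at H7? O4-H7 has made half of its change by 38% of the stretch of the path in which the bonds change, and O7-H7 has made half of its change by 39% of that stretch.

Go on along the path, then, and look again at O4-H7 and H8-O7, the two bonds that form. On the computed path, the point at 73% of the stretch of the path in which the bonds change has an electronic energy at B3LYP-D3(BJ)/ma-def2-SVP (with p functions on hydrogen) in a conductor-like polarizable continuum model of water of 0.3 kcal/mol above the complex of the two partners, with 1.01 Å for H8-O7 (bond order 0.69), 1.00 Å for O4-H7 (0.70), 1.62 Å for H8-N8 (0.19), 1.58 Å for O7-H7 (0.17).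

The point at 73% of that stretch is not the path's end: its energy stands 2.8 kcal/mol above the minimum at the product end of the path. The calculation finds a reaction energy of -2.5 kcal/mol between the minima at the two ends of the path, in electronic energy at B3LYP-D3(BJ)/ma-def2-SVP (with p functions on hydrogen) in a conductor-like polarizable continuum model of water.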